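In the drawn reaction, `C[C:9]#[N+:2][CH-:5]/[C:6](C)=[N:3]/c1ccc(C(F)(F)F)cc1>>C[c:9]1[n:2][cH:5][c:6](C)[n:3]1-c1ccc(C(F)(F)F)cc1`, a methyl group sits on C9 and a second one on C6. C5 carries a single hydrogen and the formal negative charge, and the formal positive charge stands next to it on N2. N3, at the other end of the chain, carries a benzene ring, and that ring has a trifluoromethyl group at the position opposite to N3. C9 is joined to N2 by a triple bond, and C6 to N3 by a double bond.

As drawn, from left to right, this step is a ring closure of a C-imidoyl nitrile ylide to an imidazole.

What has to happen to the bonds? The open chain runs C9, N2, C5, C6, N3, and its two ends are C9 and N3. The one bond drawn as new is C9-N3, and no bond is drawn as breaking. In the same step, C9-N2 drops to a double bond, C5-C6 rises to a double bond and C6-N3 drops to a single bond. The drawn product has a five-membered ring, with both methyl groups still on their carbons and the benzene ring still on nitrogen.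

How close are C9 and N3 at the transition state? In the calculation, the saddle point has C9-N3 at 2.63 Å at the transition state, and the ring has C9-N3 at 1.39 Å at the product end of the path.

By bond order is meant the Wiberg bond order in the IAO basis, by charge the IAO charge, at B3LYP-D3(BJ)/def2-SVP. How far has the new bond come at the saddle point? The optimised structure shows a bond order of 0.15 for C9-N3 at the transition state. C9-N3 stands at 7% of its change in bond order.

And the bonds along the chain at that point? The same structure holds a bond order of 2.16 for C9-N2, a bond order of 1.20 for C5-C6 and a bond order of 1.62 for C6-N3. The saddle point is early.

Does charge shift on the two ends of the closing bond on the way there? The optimised structures hold a charge of 0.07 e on C9 at the reactant end of the path and a charge of 0.13 e on C9 at the transition state. The other end shows a charge of -0.33 e on N3 at the reactant end of the path and a charge of -0.33 e on N3 at the transition state.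

How high is the climb to this saddle point? Barriers are counted from the minimum at the reactant end of the path; unless something else is named they are given in electronic energy, in the gas phase, at ωB97M-V/def2-TZVP//B3LYP-D3(BJ)/def2-SVP. With the saddle point and the minima on both sides kept as optimised at B3LYP-D3(BJ)/def2-SVP, the barrier in electronic energy above the minimum at the reactant end of the path in the gas phase comes to 1.2 kcal/mol at B3LYP-D3(BJ)/def2-SVP, 2.0 kcal/mol at M06-2X/def2-TZVP, 1.1 kcal/mol at PBE0-D3(BJ)/def2-SVP, 1.0 kcal/mol at ωB97X-D/def2-SVP and 0.8 kcal/mol at ωB97M-V/def2-TZVP.

And with a continuum around the molecule? Going from the gas phase to the SMD (solvation model based on density) continuum model of acetonitrile at B3LYP-D3(BJ)/def2-SVP, in electronic energy, raises the barrier, counted from the reactant at its lowest located minimum, by 1.1 kcal/mol. Going from the gas phase to the SMD (solvation model based on density) continuum model of toluene at B3LYP-D3(BJ)/def2-SVP, in electronic energy, moves the barrier, counted from the reactant at its lowest located minimum, by 0.6 kcal/mol, which counts as about the same.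

Where does the step end? The path closes with a reaction energy of -62.2 kcal/mol in electronic energy between the minima at the two ends of the path at ωB97M-V/def2-TZVP//B3LYP-D3(BJ)/def2-SVP in the gas phase.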